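`C/[C:9](CC#N)=[S+:5]\[O-:3].N#C[C:8]#[C:6]C#N>>C[C@:9]1(CC#N)[S:5][O:3][C:6](C#N)=[C:8]1C#N`

`CC(C)/[C:9](C)=[S+:5]/[O-:3].N#C[C:8]#[C:6]C#N>>CC(C)[C@@:9]1(C)[S:5][O:3][C:6](C#N)=[C:8]1C#N`

The pair shown is made of two reactions of a single class: from left to right as drawn, a 1,3-dipolar cycloaddition of a sulfine (a thiocarbonyl oxide) to an alkyne each time.

The cyanomethyl member and the isopropyl member share one partner on the left-hand side: the alkyne, whose triple bond joins C8 to C6, each of these carbons bearing a cyano group. The other partner in each is a sulfine in which C9, bearing a methyl group, is double-bonded to S5, and S5 carries O3, with a positive formal charge drawn on S5 and a negative one on O3. On the right-hand side of each reaction stands one molecule with a five-membered ring of C9, S5, O3, C6 and C8. That side has two bonds absent from the left-hand side: C9-C8 and O3-C6. C9-S5 drops to a single bond, C8-C6 drops to a double bond, and the two formal charges are gone. No pair of atoms bonded on the left-hand side is unbonded on the right-hand side. The two members differ in one group, the remaining substituent on C9: a cyanomethyl group in the cyanomethyl member, an isopropyl group in the isopropyl member. On the left-hand side this group sits on C9, an atom of the carbon-sulfur double bond. On the right-hand side it sits on the same atom, now a ring carbon bonded to S5 and C8.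

Lower means more negative or less positive, and a lower member is named only where the two differ by more than 1.0 kcal/mol; structures are not part of the comparison: reactants and products are those optimised at B3LYP-D3(BJ)/def2-SVP for both levels; the four reaction energies are electronic energies, computed for the gas phase; right-hand side less left-hand side, taken between the separate, relaxed molecules of the two sides: that is either member's reaction energy.

At B3LYP/def2-SVP, -48.4 kcal/mol is computed as the reaction energy of the cyanomethyl member, -48.2 kcal/mol as that of the isopropyl member; the two differ by 0.2 kcal/mol: too close to call.

The reaction energies at B3LYP-D3(BJ)/def2-SVP are -57.2 kcal/mol (the cyanomethyl member) and -58.3 kcal/mol (the isopropyl member): a difference of 1.1 kcal/mol, and the isopropyl member lies lower.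

Run the isopropyl member's reaction forwards and the cyanomethyl member's backwards, on paper: the energy of that exchange is the isopropyl member's reaction energy less the cyanomethyl member's.

Between B3LYP/def2-SVP and B3LYP-D3(BJ)/def2-SVP the shifts in reaction energy are -8.8 kcal/mol for the cyanomethyl member, -10.1 kcal/mol for the isopropyl member; the difference reads +0.2 kcal/mol at B3LYP/def2-SVP and -1.1 kcal/mol at B3LYP-D3(BJ)/def2-SVP and so changes by 1.3 kcal/mol.

For 566 pairs from 461 reactions of the class, the median shift of a reaction energy is 8.4 kcal/mol in size, the median change of a difference 0.7 kcal/mol; eight in ten differences change by 1.3 kcal/mol or less; of 429 pairs with a lower member at B3LYP/def2-SVP, that member is still the lower at B3LYP-D3(BJ)/def2-SVP in 390, the other one in 1, and the call is too close in 38; this pair was itself counted.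

If a further pair from the class is to be judged, the difference at B3LYP/def2-SVP serves as the estimate at B3LYP-D3(BJ)/def2-SVP, to within 1.3 kcal/mol eight times out of ten; in 390 of the 429 ranked pairs the lower member stays the same; single reaction energies are shifted at least twice as much, 8.4 kcal/mol against 0.7 kcal/mol in the median; the 1.3 kcal/mol reflects how the differences scatter, not how accurate either level is.

Carried over unchanged, this pair's difference would be off by 1.3 kcal/mol, within the 1.3 kcal/mol allowed; at B3LYP/def2-SVP no lower member can be named, while at B3LYP-D3(BJ)/def2-SVP the isopropyl member lies lower.

How often such an estimate holds was counted on some computed cases of the class; for further cases it may hold less often.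

A basis as small as def2-SVP describes oxidised sulfur poorly. B3LYP-D3(BJ)/def2-SVP puts the reaction energies too low: on the same geometries ωB97M-V/def2-TZVP gives -51.4 kcal/mol for the cyanomethyl member and -52.2 kcal/mol for the isopropyl member.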